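Which number should I quote as the barrier of this step, when one saddle point seems to have several?

Start with the drawing: `CCC[C:2]1=[CH:5][C@@:3](C)([C:9](=O)OC)[CH:1]=[CH:8]1>>CCC[C:2]1=[CH:8][C@H:1]([C:9](=O)OC)[C:3](C)=[CH:5]1`

On the left, the five-membered ring has C3 carrying a methyl group and the ester group, whose carbonyl carbon is C9. C2 carries the propyl group, and C1 is a ring carbon with one hydrogen, bonded to C3. On the right, the ester group sits on C1 and the methyl group remains on C3. So C9-C3 breaks and C9-C1 forms. In the ring, C3-C5 and C8-C2 each rise to a double bond, while C1-C8 and C2-C5 each drop to a single bond.

The step drawn here, read from left to right, is a [1,5]-sigmatropic shift of an acyl group around a cyclopentadiene ring.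

How high is the saddle point of this shift? Does the answer move with the kind of energy, and with the place where the count starts?

What follows is electronic energy at ωB97M-V/def2-TZVP on geometries from B3LYP-D3(BJ)/def2-SVP in the gas phase wherever nothing else is named, with each barrier counted from the reactant at its lowest located minimum. On that footing, the step has a barrier of 30.5 kcal/mol in electronic energy above the reactant at its lowest located minimum at ωB97M-V/def2-TZVP//B3LYP-D3(BJ)/def2-SVP in the gas phase.

Now take the kinds of energy one at a time. With zero-point energy, the calculation arrives at a barrier of 29.3 kcal/mol in electronic energy with zero-point energy above the reactant at its lowest located minimum at ωB97M-V/def2-TZVP//B3LYP-D3(BJ)/def2-SVP in the gas phase. Enthalpy is next, with a barrier of 29.0 kcal/mol in enthalpy above the reactant at its lowest located minimum at ωB97M-V/def2-TZVP//B3LYP-D3(BJ)/def2-SVP in the gas phase. The harmonic free energy brings a barrier of 30.6 kcal/mol in free energy (harmonic, 1 atm) above the reactant at its lowest located minimum at ωB97M-V/def2-TZVP//B3LYP-D3(BJ)/def2-SVP in the gas phase. Treating the low modes after Grimme brings a barrier of 29.8 kcal/mol in free energy (low modes after Grimme, 1 atm) above the reactant at its lowest located minimum at ωB97M-V/def2-TZVP//B3LYP-D3(BJ)/def2-SVP in the gas phase.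

A standard state names the pressure or concentration of each species to which a free energy refers. Written for the other standard state, the harmonic treatment carries a barrier of 30.6 kcal/mol in free energy (harmonic, 1 M) above the reactant at its lowest located minimum at ωB97M-V/def2-TZVP//B3LYP-D3(BJ)/def2-SVP in the gas phase. The low-mode treatment on that footing carries a barrier of 29.8 kcal/mol in free energy (low modes after Grimme, 1 M) above the reactant at its lowest located minimum at ωB97M-V/def2-TZVP//B3LYP-D3(BJ)/def2-SVP in the gas phase.

From where else can the barrier be counted? The path has a starting point of its own, and the calculation finds a barrier of 29.9 kcal/mol in electronic energy above the minimum at the reactant end of the path at ωB97M-V/def2-TZVP//B3LYP-D3(BJ)/def2-SVP in the gas phase.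

Where does the step lead? The step has a -4.7 kcal/mol reaction energy in electronic energy between the minima at the two ends of the path at B3LYP-D3(BJ)/def2-SVP in the gas phase. It also has a -3.5 kcal/mol reaction energy in electronic energy between the minima at the two ends of the path at ωB97M-V/def2-TZVP//B3LYP-D3(BJ)/def2-SVP in the gas phase.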